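`C[C:3]#[N+:6][CH2-:4].COC(=O)C[C:1](C)=[CH2:7]>>COC(=O)C[C@@:1]1(C)[CH2:4][N:6]=[C:3](C)[CH2:7]1`

`C[C:3]#[N+:6][CH2-:4].C[C:1](CC#N)=[CH2:7]>>C[C:3]1=[N:6][CH2:4][C@@:1](C)(CC#N)[CH2:7]1`

Read from left to right, both reactions drawn here are of one class: each is a 1,3-dipolar cycloaddition of a nitrile ylide to an alkene.

What stays the same in both reactions is the ylide and the core of the alkene. The ylide is a chain of three atoms: C3 carries a methyl group, N6 in the middle has the formal plus charge, and C4 is a methylene end with the formal minus charge. In the alkene, C7 is a bare methylene end, double-bonded to C1, and C1 carries a methyl group of its own. Two bonds form, C3-C7 and C4-C1, and no bond breaks as drawn. C7-C1 drops to a single bond, and C3-N6 drops from a triple to a double bond.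

The one group that changes sits on C1, an atom that gains a bond. The (methoxycarbonyl)methyl member has a methylene on C1 that bears the ester group, and the cyanomethyl member has a methylene on C1 that bears the cyano group. That methylene stands between C1 and the ester or cyano carbon, and neither of these carbons takes part in a bond change as drawn.

Each product is a five-membered ring of C1, C4, N6, C3 and C7. The ring holds one carbon-nitrogen double bond, and the ylide's methyl group stays on C3. C1 ends up with four carbon neighbours: C4, C7, its methyl group and the varied group.

Both kinds of energy rest on the geometries computed at B3LYP-D3(BJ)/def2-SVP, and the harmonic frequencies are computed there too; at 1.0 kcal/mol or less a gap counts as too close to call; for either member a barrier is the height above the separated molecules; the level and the medium stay the same throughout: B3LYP-D3(BJ)/def2-SVP, in the gas phase; for the free energies every molecule counts as an ideal gas at 1 atm and 298.15 K; two freely moving molecules have become one body at the saddle point, which trades translation and rotation for vibration, and the free energy counts this trade where the electronic energy does not.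

The (methoxycarbonyl)methyl member's barrier stands at 5.1 kcal/mol and the cyanomethyl member's at 3.2 kcal/mol in electronic energy; the cyanomethyl member's is the lower by 1.9 kcal/mol.

In free energy one finds a barrier of 18.7 kcal/mol for the (methoxycarbonyl)methyl member and of 16.3 kcal/mol for the cyanomethyl member, a gap of 2.4 kcal/mol with the cyanomethyl member as the lower.

With the change of the kind of energy the (methoxycarbonyl)methyl member's barrier moves by +13.6 kcal/mol and the cyanomethyl member's by +13.1 kcal/mol; taken as the cyanomethyl member's barrier less the (methoxycarbonyl)methyl member's, the gap is -1.9 kcal/mol in electronic energy and -2.4 kcal/mol in free energy, a move of 0.5 kcal/mol.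

Across 84 counted pairs of 96 reactions in this class, a barrier's move has a median size of 13.1 kcal/mol, a gap's move one of 0.3 kcal/mol, and eight of ten gaps move by no more than 0.7 kcal/mol; of the 57 pairs with a called gap in electronic energy the order is the same in free energy for 55, the other way round for none and too close to call for 2; this pair is one of those counted.

As for a further pair of this class, take the gap in electronic energy as the estimate of the gap in free energy, usually to within 0.7 kcal/mol; a single barrier is another matter: its median move, 13.1 kcal/mol, is at least twice the gap's, 0.3 kcal/mol; these numbers leave aside how near the harmonic treatment comes to the truth.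

The gap of this pair moves by 0.5 kcal/mol, which lies within the 0.7 kcal/mol that covers eight cases of ten; the cyanomethyl member has the lower barrier in electronic energy and in free energy alike: the order holds.

How often such an estimate holds was counted on some computed cases of the class; for further cases it may hold less often.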